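We put the step on the board, `[H]/N=C(\N)NCCC[C@H](N)CC(=O)N(C)c1c[c:4]c(N(C[CH:7]=[CH2:6])C(N)=O)[nH]c1=O>>[H]/N=C(\N)NCCC[C@H](N)CC(=O)N(C)c1c[c:4]2c([nH]c1=O)N(C(N)=O)C[C@H:7]2[CH2:6]`, and we begin with the neighbours of the reacting atoms. The ring on the right of the drawing is six-membered, with a ring nitrogen bearing hydrogen and a ring carbonyl next to that nitrogen. C4 belongs to this ring, carries no hydrogen and bears the unpaired electron. On one side, C4 has a ring carbon that carries a nitrogen, and that nitrogen bears a carbamoyl group and an allyl group. On the other side, C4 has a ring carbon bearing hydrogen, and beyond it stands the ring carbon with the amide side chain, which reaches out to a guanidine group. In the allyl group a methylene links the nitrogen to C7, and C6 is the terminal carbon of the double bond.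

What has to change? The bond C7-C4 forms, and C6-C7 becomes a single bond. In the product, C6 is a methylene outside the new ring and bears the unpaired electron.

In kind, the step is an attack of an aryl radical on an allyl group that makes a five-membered ring.

How wide is the gap between C4 and C7 at the saddle, and how far has the alkene bond stretched there? For the new bond we have C7-C4 measuring 2.34 Å at the saddle and C7-C4 measuring 1.52 Å at the product end. Across the three structures, the alkene carbons show C6-C7 at 1.32 Å at the reactant end of the path, C6-C7 measuring 1.34 Å at the transition state and C6-C7 measuring 1.48 Å at the product end.

How high is the climb, and where does the step come to rest? For the energies, the measure is gas-phase free energy (298 K, 1 atm, low modes treated after Grimme), from the minimum at the start of the path. A neural network potential named OrbMol v2 yielded the energies and coordinates. The computation gives a barrier that comes to 2.2 kcal/mol. For the step as a whole we count a -35.0 kcal/mol reaction energy from one end of the path to the other. A single initial conformer lies behind the barrier. The potential stands in for ωB97M-V in def2-TZVPD.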